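How far along its path does the saddle point of this step lie, and where does that place the step among others of its class?

At the reactant end of the path, before any bond has started to change, the step stands as drawn: `COC(=O)[C:2]1=[CH:8][C@@H:7]2C[C@H](c3nccs3)[C@H:6]1[O:5][C:9]2=O>>COC(=O)[C:2]1=[CH:6][C@@H](c2nccs2)C[CH:7]=[CH:8]1.O=[C:9]=[O:5]`. As drawn, from left to right, this step is a retro-Diels-Alder loss of carbon dioxide from the bicyclic adduct of a 2-pyrone and an alkene.

The reactant is one bicyclic molecule, with three two-atom bridges between the bridgehead carbons C6 and C7. One bridge is made of C2 and C8, joined by a double bond; C2 carries the methyl ester group and C8 a hydrogen. Another bridge is made of O5 and C9: O5 is bonded to C6, C9 is bonded to C7, and C9 also carries a carbonyl oxygen. The remaining bridge is a saturated pair of unlabelled carbons: a methylene group on C7 and, on C6, a methine carbon that carries a thiazole ring, attached through the ring carbon between nitrogen and sulfur. C6 therefore has as neighbours the ester-bearing C2, the oxygen O5, the thiazole-bearing carbon and a hydrogen. C7 has as neighbours C8, the carbonyl carbon C9, the methylene group and a hydrogen. The carbons C2, C8, C7, the methylene carbon, the thiazole-bearing carbon and C6 form a six-membered ring, and that ring is still there in the product.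

Two bonds break and none forms. C7-C9 breaks and C6-O5 breaks, so the bridge of O5 and C9 leaves as carbon dioxide. O5-C9 rises to a double bond, which gives C9 two double bonds to oxygen. In the ring that stays, C7-C8 rises to a double bond, C2-C6 rises to a double bond, and C8-C2 drops to a single bond. The product ring is a conjugated cyclohexadiene. The ester group is on C2, an inner carbon of the diene, and C8 is the other inner carbon. C6 is a diene end next to the thiazole-bearing carbon, and C7 is the other diene end next to the methylene group. The reactant has three stereocentres: C6, C7 and the thiazole-bearing carbon. In the product the thiazole-bearing carbon is the one stereocentre left.

Energies are electronic, at B3LYP-D3(BJ)/def2-SVP in the gas phase, counted from the minimum at the reactant end of the path; how far a bond has come means the share made of its change in Wiberg bond order between the path's two ends. The barrier comes to 33.5 kcal/mol, the reaction energy to -7.3 kcal/mol. At the saddle point C7-C9 measures 1.83 Å (bond order 0.54) and C6-O5 measures 2.14 Å (bond order 0.28). 56%: so far, on the mean, the two breaking bonds have come at the saddle point; over 246 steps of the class, computed alike, the median is 54%, and the middle eight tenths run from 53% to 55%: this step lies at the upper edge of that span, within a point of its end. Cut in two at their median reaction energy, -9.5 kcal/mol, these steps stand so: the more downhill half has its saddle points at a median of 54%, the other half at 54%: within a point of each other: in this class the two halves do not part; this step is of the less downhill half. Three classes computed alike, in the order of their median reaction energies, each with that median and with the median of how far the bonds have come at its saddle points: a 1,3-dipolar cycloaddition of a nitrile ylide to an alkyne, 207 steps: -86.8 kcal/mol, 19%; this step's class, 246 steps: -9.5 kcal/mol, 54%; a [1,5]-sigmatropic shift of an acyl group around a cyclopentadiene ring, 184 steps: -2.7 kcal/mol, 49%. Of every 100 steps of this step's class 0 have the bond in C7-C9's place further along at the saddle point, 100 the one in C6-O5's place, and in 0 the two are level or no call can be made; in this step C6-O5 is the further along. A next step of this step's class has one point to allow for around the class's median: eight of ten or more of its steps keep within that.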